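`C[C@:5]1(CC#N)[CH:6]=[CH:2][O:7]1`

What barrier does the step below have, and how far does that number differ from one level of theory to another?

In the reactant, C5 carries a methyl group and a cyanomethyl group and is bonded to the ring oxygen O7. Next to it stands C6, which bears one hydrogen, and C2, also with one hydrogen, links C6 to O7. The reactant holds a four-membered ring of three carbons and one oxygen. The step as drawn is `C[C@:5]1(CC#N)[CH:6]=[CH:2][O:7]1>>C/[C:5](CC#N)=[CH:6]/[CH:2]=[O:7]`. Reading across the arrow, O7-C5 breaks and the ring is lost. C6-C5 rises to a double bond, O7-C2 rises to a double bond, and C2-C6 drops to a single bond. The methyl and cyanomethyl groups stay on C5, which is a stereocentre on the left and a doubly bonded carbon on the right. The cyano group keeps its drawn bonds, and the product is an open chain that ends in an aldehyde group at C2.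

As drawn, from left to right, this step is a four-electron ring opening of a 2H-oxete.

The saddle point and the minima on both sides were optimised at B3LYP-D3(BJ)/def2-SVP. The levels M06-2X/def2-TZVP and ωB97X-D/def2-TZVP are single points on those geometries. How high is the barrier at each of the three levels? How far does each single-point level stand from the geometry's own number? And what reaction energy goes with each?

Unless something else is named, an energy here is an electronic energy at B3LYP-D3(BJ)/def2-SVP in the gas phase, and a barrier is counted from the reactant at its lowest located minimum.

Take the shifts in turn, beginning with the first single-point level: in electronic energy in the gas phase, the change from B3LYP-D3(BJ)/def2-SVP to M06-2X/def2-TZVP//B3LYP-D3(BJ)/def2-SVP raises the barrier, counted from the reactant at its lowest located minimum, by 6.1 kcal/mol. For the second single-point level, in electronic energy in the gas phase, the change from B3LYP-D3(BJ)/def2-SVP to ωB97X-D/def2-TZVP//B3LYP-D3(BJ)/def2-SVP raises the barrier, counted from the reactant at its lowest located minimum, by 3.4 kcal/mol.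

Now the barriers themselves, in the same sequence of levels. In the calculation, the barrier in electronic energy above the reactant at its lowest located minimum in the gas phase, always with the saddle point and the minima on both sides as optimised at B3LYP-D3(BJ)/def2-SVP, comes to 25.8 kcal/mol at B3LYP-D3(BJ)/def2-SVP, 31.9 kcal/mol at M06-2X/def2-TZVP and 29.2 kcal/mol at ωB97X-D/def2-TZVP.

The open chain and the ring remain to be set side by side. At the geometry's own level, the calculation arrives at a reaction energy in electronic energy between the separate, relaxed molecules of the two sides at B3LYP-D3(BJ)/def2-SVP in the gas phase that comes to -26.4 kcal/mol. Next stands a reaction energy in electronic energy between the separate, relaxed molecules of the two sides at M06-2X/def2-TZVP//B3LYP-D3(BJ)/def2-SVP in the gas phase that comes to -20.7 kcal/mol. The last entry is a reaction energy in electronic energy between the separate, relaxed molecules of the two sides at ωB97X-D/def2-TZVP//B3LYP-D3(BJ)/def2-SVP in the gas phase that comes to -22.3 kcal/mol.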